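`C/[CH:1]=[CH:9]/[CH2:7][O:4]/[CH:5]=[CH:2]/C1CC1>>C[C@H:1]([CH:9]=[CH2:7])[C@@H:2](C1CC1)[CH:5]=[O:4]`

`C/[CH:1]=[CH:9]/[CH2:7][O:4]/[CH:5]=[CH:2]/C1OCCO1>>C[C@H:1]([CH:9]=[CH2:7])[C@@H:2](C1OCCO1)[CH:5]=[O:4]`

Read from left to right, both reactions drawn here are of one class: each is a Claisen-type [3,3]-sigmatropic rearrangement of an allyl vinyl or allyl aryl ether, sulfide or amine.

The single change between the two structures is the group on C2, one of the two atoms of the new bond: the cyclopropyl member carries a cyclopropyl group there, and the 1,3-dioxolan-2-yl member a 1,3-dioxolan-2-yl group. The cyclopropyl group is a three-membered ring of carbon atoms. The 1,3-dioxolan-2-yl group is a five-membered ring with two oxygen atoms, attached through the carbon that lies between them. The rest of the drawing is common to both molecules. Each is an ether in which O4 links two chains. On one side, the methylene carbon C7 is bound to C9, and C9 is double-bonded to C1, which carries a methyl group. On the other side, C5 is bound to O4 and double-bonded to C2. In both reactions C2-C1 forms and O4-C7 breaks. C5-O4 and C7-C9 each rise to a double bond, while C2-C5 and C9-C1 each drop to a single bond. Each product is an aldehyde with C5 as its carbonyl carbon. In it, C2 is bound to C5, to C1 and to the changed group, and C1 carries the methyl group and a vinyl group made of C9 and the terminal methylene C7.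

No structure is optimised anew for either level: the geometries are those of B3LYP-D3(BJ)/def2-SVP; either member's barrier starts from the reactant at its lowest located minimum; the barriers are given in electronic energy, in the gas phase; which barrier is the lower is said only for gaps over 1.0 kcal/mol. Each member's transition state is a boat; the chair paths are not compared here. At B3LYP/def2-SVP one finds a barrier of 32.5 kcal/mol for the cyclopropyl member and of 33.9 kcal/mol for the 1,3-dioxolan-2-yl member, a gap of 1.4 kcal/mol with the cyclopropyl member as the lower. The barriers at B3LYP-D3(BJ)/def2-SVP are 28.6 kcal/mol for the cyclopropyl member and 30.0 kcal/mol for the 1,3-dioxolan-2-yl member; the gap is 1.4 kcal/mol, and the lower barrier is the cyclopropyl member's. The change from B3LYP/def2-SVP to B3LYP-D3(BJ)/def2-SVP moves the cyclopropyl member's barrier by -3.9 kcal/mol and the 1,3-dioxolan-2-yl member's by -3.9 kcal/mol; the gap, the 1,3-dioxolan-2-yl member's barrier less the cyclopropyl member's, stays at +1.4 kcal/mol: unchanged to the tenth. Taking the counted pairs of the class together, 1,500 pairs of 1,538 reactions, by size, the median move is 3.3 kcal/mol for a barrier and 0.5 kcal/mol for a gap, and eight gaps of ten move by 1.0 kcal/mol or less; 877 of the pairs have a gap that is called at B3LYP/def2-SVP: at B3LYP-D3(BJ)/def2-SVP the order is kept in 732 of these, turned round in none and too close to call in 145; this pair is one of those counted. Turning to a further pair of the class, take the gap at B3LYP/def2-SVP as the estimate of the gap at B3LYP-D3(BJ)/def2-SVP, usually to within 1.0 kcal/mol; a barrier by itself moves by 3.3 kcal/mol in the median, at least twice as far as a gap (0.5 kcal/mol); these numbers are on the change of level alone, not on how true either level is. For this pair the gap's move is 0.0 kcal/mol: within the 1.0 kcal/mol that covers eight cases of ten; the order of the two holds, with the cyclopropyl member the lower at B3LYP/def2-SVP as at B3LYP-D3(BJ)/def2-SVP.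

How often such an estimate holds was counted on some computed cases of the class; for further cases it may hold less often.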